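`N#[C:7][CH2:6][NH:5][N:8]=O`

The methylene carbon C6 of `N#[C:7][CH2:6][NH:5][N:8]=O` stands between two groups: the cyano group, attached through its carbon C7, and the nitrogen N5. C6 also carries two hydrogens. N5 carries one hydrogen and the nitroso group, attached through the nitroso nitrogen N8, which is doubly bonded to an oxygen atom. C7 is triply bonded to the terminal nitrogen of the cyano group. The reactant is an open chain of six heavy atoms, with no ring and no formal charge. The step as drawn is `N#[C:7][CH2:6][NH:5][N:8]=O>>[NH:5]=[CH2:6].N#[C:7][N:8]=O`. A class means here the same pattern of bonds that form, break or change their order, between the same elements; its members are steps of two public data sets, computed anew. One neutral molecule gives two neutral molecules. Two bonds break: C6-C7, which detaches the cyano group from the methylene carbon, and N5-N8, which detaches the nitroso group from N5. One bond forms: N8-C7, between the cyano carbon and the nitroso nitrogen. The four reacting atoms C6, C7, N8 and N5 form a ring of four atoms at the saddle point. All hydrogens stay where they are drawn in the reactant, and the terminal nitrogen and the oxygen keep their bonds to C7 and N8. C6-N5 rises to a double bond, and this new carbon-nitrogen double bond makes up methanimine, `[CH2:6]=[NH:5]`, with two hydrogens on C6 and one on N5. The other product is nitrosyl cyanide, `N#[C:7][N:8]=O`, in which N8 now bears the cyano group in place of N5.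

Gas phase, electronic energies, barriers from the minimum at the reactant end of the path; the geometries come from B3LYP-D3(BJ)/def2-SVP. -0.7 kcal/mol: by so much this step's barrier moves from B3LYP/def2-SVP, 68.4 kcal/mol, to B3LYP-D3(BJ)/def2-SVP, 67.7 kcal/mol. Over 48 steps of the class, computed alike, that change has a median of -0.7 kcal/mol; its middle eight tenths run from -1.4 kcal/mol to 0.0 kcal/mol: this step lies inside that span. The barrier at B3LYP/def2-SVP with the class's median added came within 0.7 kcal/mol of the barrier at B3LYP-D3(BJ)/def2-SVP in eight of ten or more of these steps: allow for as much on a next step of the class. For this step the sum is 67.7 kcal/mol and the barrier at B3LYP-D3(BJ)/def2-SVP 67.7 kcal/mol: 0.0 kcal/mol apart, within the allowance; without the median added the miss is 0.7 kcal/mol; this step is one of the 48 steps counted.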